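A: Take `N#CC[C:1]([O:5][CH2:6][CH:8]=[CH2:4])=[CH2:2]`. To reach `N#CC[C:1](=[O:5])[CH2:2][CH2:4][CH:8]=[CH2:6]`, one new bond, C2-C4, forms, and one bond, O5-C6, breaks.

B: And the bonds between them?

A: C1-O5 rises to a double bond and C6-C8 rises to a double bond. C2-C1 drops to a single bond, and C8-C4 drops to a single bond. The reacting atoms form a ring of six atoms at the transition state, a chair.

B: One saddle point, then. How high does it stand, and in which kind of energy, counted from where?

A: The convention comes ahead of any value: what follows is electronic energy at ωB97M-V/def2-TZVP on geometries from B3LYP-D3(BJ)/def2-SVP in the gas phase wherever nothing else is named, with each barrier counted from the reactant at its lowest located minimum. In that convention the optimised saddle point has a barrier of 29.9 kcal/mol in electronic energy above the reactant at its lowest located minimum at ωB97M-V/def2-TZVP//B3LYP-D3(BJ)/def2-SVP in the gas phase.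

B: The reactant is a flexible chain. Is the minimum at the reactant end of the path the same zero?

A: It is a starting point of its own, and from it the calculation finds a barrier of 25.7 kcal/mol in electronic energy above the minimum at the reactant end of the path at ωB97M-V/def2-TZVP//B3LYP-D3(BJ)/def2-SVP in the gas phase.

B: Back to the lowest minimum. What does zero-point energy do?

A: Going from electronic energy to electronic energy with zero-point energy at B3LYP-D3(BJ)/def2-SVP in the gas phase moves the barrier, counted from the reactant at its lowest located minimum, by 1.0 kcal/mol, which counts as about the same. The result is a barrier of 28.9 kcal/mol in electronic energy with zero-point energy above the reactant at its lowest located minimum at ωB97M-V/def2-TZVP//B3LYP-D3(BJ)/def2-SVP in the gas phase.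

B: Next the thermal terms. What about enthalpy?

A: Going from electronic energy to enthalpy at B3LYP-D3(BJ)/def2-SVP in the gas phase lowers the barrier, counted from the reactant at its lowest located minimum, by 1.6 kcal/mol. That leaves a barrier of 28.4 kcal/mol in enthalpy above the reactant at its lowest located minimum at ωB97M-V/def2-TZVP//B3LYP-D3(BJ)/def2-SVP in the gas phase.

B: And with the entropy term included, all vibrations harmonic?

A: Here going from electronic energy to free energy (harmonic, 1 atm) at B3LYP-D3(BJ)/def2-SVP in the gas phase moves the barrier, counted from the reactant at its lowest located minimum, by 0.6 kcal/mol, which counts as about the same. The computed value is a barrier of 30.5 kcal/mol in free energy (harmonic, 1 atm) above the reactant at its lowest located minimum at ωB97M-V/def2-TZVP//B3LYP-D3(BJ)/def2-SVP in the gas phase.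

B: A chain like this has soft vibrations. Which treatment handles them?

A: The one after Grimme. Each vibration's entropy is placed between that of a harmonic oscillator and that of a free rotor, closer to the rotor the softer the vibration is, while zero-point energy and enthalpy stay harmonic.

B: What does that do to the number?

A: Going from electronic energy to free energy (low modes after Grimme, 1 atm) at B3LYP-D3(BJ)/def2-SVP in the gas phase moves the barrier, counted from the reactant at its lowest located minimum, by 0.1 kcal/mol, which counts as about the same. The saddle point then shows a barrier of 30.0 kcal/mol in free energy (low modes after Grimme, 1 atm) above the reactant at its lowest located minimum at ωB97M-V/def2-TZVP//B3LYP-D3(BJ)/def2-SVP in the gas phase.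

B: That leaves the standard state. One molecule goes in and one comes out. What is the number at the other standard state?

A: With the treatment after Grimme it is a barrier of 30.0 kcal/mol in free energy (low modes after Grimme, 1 M) above the reactant at its lowest located minimum at ωB97M-V/def2-TZVP//B3LYP-D3(BJ)/def2-SVP in the gas phase. With all vibrations harmonic it is a barrier of 30.5 kcal/mol in free energy (harmonic, 1 M) above the reactant at its lowest located minimum at ωB97M-V/def2-TZVP//B3LYP-D3(BJ)/def2-SVP in the gas phase.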